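Which bonds are made and broken in the step `CC(C)(C)/[C:9](=[CH:6]/[O:5][C:2](C)=O)[C:1](C)=[O:7]>>CC(C)(C)/[C:9]([CH:6]=[O:5])=[C:1](\C)[O:7][C:2](C)=O`, and what does each reacting atom bear on either side? As drawn, from left to right, this step is a 1,5-shift of an acyl group between the two oxygens of an enol ester of a 1,3-dicarbonyl compound. The bond O7-C2 forms and the bond O5-C2 breaks. Both belong to one acetyl group: C2 bears a methyl group and a carbonyl oxygen that carries no label, and these two stay attached to C2 on both sides. The two oxygens O5 and O7 are joined through a chain of three carbon atoms, C6, C9 and C1, and this chain stays intact throughout. In the reactant, O5 is the ester oxygen on C6; C6 bears one hydrogen and is double-bonded to C9; C1 is the carbon of a ketone, bearing a methyl group and double-bonded to O7. C9 bears a tert-butyl group on both sides of the reaction. As drawn, O5 and C1 stand on the same side of the double bond between C9 and C6. Four further bonds change their order in the same step. C9-C6 drops to a single bond and C1-C9 rises to a double bond. O7-C1 drops to a single bond and C6-O5 rises to a double bond. In the product, C6 is an aldehyde carbon, and the new enol ester has O7 and C6 on the same side of the double bond between C1 and C9. Reactant and product are isomers; neither structure has a ring or a formal charge. B3LYP-D3(BJ)/def2-SVP, gas phase, for energies, geometries and harmonic frequencies alike; in this class one molecule passes through the saddle point, and both barriers count from the reactant at its lowest located minimum. Vibrations keep half a quantum each even at absolute zero: the zero-point energy; its change on the way to the saddle point goes into the barrier. In electronic energy 20.0 kcal/mol, with zero-point energy 19.9 kcal/mol: this reaction's correction comes to -0.1 kcal/mol. 213 reactions counted for the class: a median correction of -0.5 kcal/mol, four in five between -0.9 kcal/mol and -0.3 kcal/mol. Among these reactions a correction of -0.5 kcal/mol brought the electronic barrier to the one with zero-point energy, within a margin of 0.4 kcal/mol, in at least four cases in five. What the median correction gives here, 19.5 kcal/mol, misses the computed 19.9 kcal/mol by 0.4 kcal/mol: inside the margin.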